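Let us put the two molecules on the board, `O=c1o[cH:7][cH:1][cH:2][cH:4]1` and `COC[CH:9]=[CH2:8]`, and look at what sits on and next to the atoms that will react. In the six-membered ring of the first molecule, C7, C1, C2 and C4 run in a row. C7 carries the ring oxygen, and C4 is bonded to the carbonyl carbon of the ring. In the second molecule, C9 carries the methoxymethyl group and C8 is a methylene end. Now we draw the product, `COC[C@@H:9]1[C@H:4]2C(=O)O[C@H:7]([CH:1]=[CH:2]2)[CH2:8]1`. Two bonds form, C4-C9 and C7-C8. C9-C8, C7-C1 and C2-C4 drop to single bonds, and C2-C1 rises to a double bond. As drawn, from left to right, this step is a Diels-Alder reaction of a 2-pyrone with an alkene.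

The saddle point and the minima on both sides were optimised at B3LYP-D3(BJ)/def2-SVP, in gas phase, and every other level here is a single point on those geometries. How high is the saddle point at the geometry's own level? What does each of the other levels do to that barrier? And how far does the reaction energy differ from level to level? One convention goes up in the corner of the board: unless the sentence names something else, read every energy as electronic energy at B3LYP-D3(BJ)/def2-SVP in the gas phase and every barrier as measured from the separated molecules.

We start with the shifts, one level at a time. With B3LYP-D3(BJ)/def2-SVP as the reference, B3LYP/def2-SVP//B3LYP-D3(BJ)/def2-SVP gives a barrier, counted from the separated molecules, that is 10.7 kcal/mol higher, in electronic energy in the gas phase. Next we change functional and basis set at once: from B3LYP-D3(BJ)/def2-SVP to M06-2X/6-31G(d)//B3LYP-D3(BJ)/def2-SVP the barrier, counted from the separated molecules, moves by 0.0 kcal/mol: the two values count as about the same; both barriers are in electronic energy in the gas phase. Two levels remain, and they share one basis set. With B3LYP-D3(BJ)/def2-SVP as the reference, ωB97M-V/def2-TZVP//B3LYP-D3(BJ)/def2-SVP gives a barrier, counted from the separated molecules, that is 4.3 kcal/mol higher, in electronic energy in the gas phase. For the second of the pair, with B3LYP-D3(BJ)/def2-SVP as the reference, ωB97X-D/def2-TZVP//B3LYP-D3(BJ)/def2-SVP gives a barrier, counted from the separated molecules, that is 6.5 kcal/mol higher, in electronic energy in the gas phase.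

Now we write up the barriers themselves, with the geometry's own level at the head of the row. On the geometries optimised at B3LYP-D3(BJ)/def2-SVP, the saddle point's and those of the minima on both sides, the barrier in electronic energy above the separated molecules in the gas phase comes to 15.0 kcal/mol at B3LYP-D3(BJ)/def2-SVP, 25.7 kcal/mol at B3LYP/def2-SVP, 15.0 kcal/mol at M06-2X/6-31G(d), 19.3 kcal/mol at ωB97M-V/def2-TZVP and 21.5 kcal/mol at ωB97X-D/def2-TZVP.

The product side gets a row of its own, in that same order of levels. We begin with a reaction energy that comes to -27.8 kcal/mol between the separate, relaxed molecules of the two sides, in electronic energy at B3LYP-D3(BJ)/def2-SVP in the gas phase. Next on the board stands a reaction energy that comes to -19.1 kcal/mol between the separate, relaxed molecules of the two sides, in electronic energy at B3LYP/def2-SVP//B3LYP-D3(BJ)/def2-SVP in the gas phase. Then comes a reaction energy that comes to -34.6 kcal/mol between the separate, relaxed molecules of the two sides, in electronic energy at M06-2X/6-31G(d)//B3LYP-D3(BJ)/def2-SVP in the gas phase. After that we write down a reaction energy that comes to -31.6 kcal/mol between the separate, relaxed molecules of the two sides, in electronic energy at ωB97M-V/def2-TZVP//B3LYP-D3(BJ)/def2-SVP in the gas phase. Last comes a reaction energy that comes to -28.6 kcal/mol between the separate, relaxed molecules of the two sides, in electronic energy at ωB97X-D/def2-TZVP//B3LYP-D3(BJ)/def2-SVP in the gas phase.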